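What do the molecules on the two sides of `C[Si](C)(C)[C:3]1=[CH:8][C:7](=O)[C@@H:5]1F>>C[Si](C)(C)/[C:3]([CH:8]=[C:7]=O)=[CH:5]/F` look like, and which bonds differ between them?

The bond to be broken is C7-C5, and no pair of atoms that is unbonded in the reactant has to be joined. As drawn, from left to right, this step is an electrocyclic ring opening of a cyclobutenone to a vinylketene. The reactant, `C[Si](C)(C)[C:3]1=[CH:8][C:7](=O)[C@@H:5]1F`, holds a four-membered ring. Read round that ring, the atoms are C3, C8, C7 and C5, with a double bond between C3 and C8 and a carbonyl oxygen on C7. C3 bears a trimethylsilyl group, and C8 bears one hydrogen. C5 bears a fluorine and one hydrogen, and it is a stereocentre as drawn. The product, `C[Si](C)(C)/[C:3]([CH:8]=[C:7]=O)=[CH:5]/F`, is an open chain. C7-C8 rises to a double bond, which makes C7 a carbon doubly bonded to both C8 and oxygen. C8-C3 drops to a single bond. C3-C5 rises to a double bond. C5, bonded to C7 and C3 in the reactant, is now a chain end whose one carbon partner is C3, and it is no longer a stereocentre. As drawn, the fluorine on C5 and the trimethylsilyl group on C3 stand trans across C3-C5.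

Reaction energies are differences between the reactant and the product, each at its lowest located minimum; electronic energies in the gas phase are used throughout; the geometries come from B3LYP-D3(BJ)/def2-SVP and stay the same at both levels. From B3LYP-D3(BJ)/def2-SVP to ωB97M-V/def2-TZVP this step's reaction energy goes from -7.6 kcal/mol to -4.3 kcal/mol; that is a shift of +3.3 kcal/mol. For this class (919 counted steps), the shift has its median at +2.6 kcal/mol; +1.2 kcal/mol to +4.1 kcal/mol holds eight of ten; this step is among those counted and lies inside that span. As to a further step of the class, add 2.6 kcal/mol to the value at B3LYP-D3(BJ)/def2-SVP, and the result estimates that step's reaction energy at ωB97M-V/def2-TZVP, give or take 1.5 kcal/mol (how far that span reaches from its median); what the margin covers is the shift's spread among the counted steps, not the error of either level. Applied to this step, the rule turns -7.6 kcal/mol into -5.0 kcal/mol (plus 2.6 kcal/mol); the calculation at ωB97M-V/def2-TZVP has -4.3 kcal/mol, a gap of 0.7 kcal/mol, inside the margin.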